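Look at what is drawn, class: `COC(=O)[C:7]1=[C:9](c2ccc(C#N)cc2)[CH2:4][C:2](=O)[O:8][CH2:6]1>>COC(=O)[C:7]([C:9](c1ccc(C#N)cc1)=[CH2:4])=[CH2:6].O=[C:2]=[O:8]`. On the left you have a six-membered ring with one oxygen in it. What sits on the atoms that react? C7 carries the ester group, C9 carries the cyanophenyl group, and these two carbons share the ring double bond. C4 is a methylene between C9 and the carbonyl carbon C2. C6 is another methylene, between C7 and the ring oxygen O8.

As drawn, from left to right, this step is a retro-hetero-Diels-Alder loss of carbon dioxide from a 3,6-dihydro-2-pyranone to a diene.

What has to change? C4-C2 breaks and C6-O8 breaks. C4-C9 rises to a double bond, C7-C6 rises to a double bond and O8-C2 rises to a double bond, while C9-C7 drops to a single bond. So C2 leaves with both of its oxygens, as carbon dioxide.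

How high is the saddle point between these two ends? And what exactly do you mean when you say "the barrier"? You have one saddle point here, and you are going to meet several numbers for it. Let us fix the convention. Barriers are counted from the reactant at its lowest located minimum; unless something else is named they are given in electronic energy, in the gas phase, at ωB97M-V/def2-TZVP//B3LYP-D3(BJ)/def2-SVP. This step has a barrier in electronic energy above the reactant at its lowest located minimum at ωB97M-V/def2-TZVP//B3LYP-D3(BJ)/def2-SVP in the gas phase that comes to 44.8 kcal/mol.

Now go through the kinds of energy one at a time, starting with zero-point energy. The saddle point then has a barrier in electronic energy with zero-point energy above the reactant at its lowest located minimum at ωB97M-V/def2-TZVP//B3LYP-D3(BJ)/def2-SVP in the gas phase that comes to 42.4 kcal/mol.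

The next quantity is enthalpy. The enthalpy of activation is the difference in heat content between the saddle point and the reactant at constant pressure. For this step you get a barrier in enthalpy above the reactant at its lowest located minimum at ωB97M-V/def2-TZVP//B3LYP-D3(BJ)/def2-SVP in the gas phase that comes to 42.5 kcal/mol.

What about free energy? You arrive at a barrier in free energy (harmonic, 1 atm) above the reactant at its lowest located minimum at ωB97M-V/def2-TZVP//B3LYP-D3(BJ)/def2-SVP in the gas phase that comes to 42.5 kcal/mol. And if the low vibrational modes get a treatment of their own? Then you read a barrier in free energy (low modes after Grimme, 1 atm) above the reactant at its lowest located minimum at ωB97M-V/def2-TZVP//B3LYP-D3(BJ)/def2-SVP in the gas phase that comes to 42.4 kcal/mol. What does a change of standard state do? The harmonic treatment gives a barrier in free energy (harmonic, 1 M) above the reactant at its lowest located minimum at ωB97M-V/def2-TZVP//B3LYP-D3(BJ)/def2-SVP in the gas phase that comes to 42.5 kcal/mol. With the low modes treated as well, you have a barrier in free energy (low modes after Grimme, 1 M) above the reactant at its lowest located minimum at ωB97M-V/def2-TZVP//B3LYP-D3(BJ)/def2-SVP in the gas phase that comes to 42.4 kcal/mol.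

Now keep the geometries exactly as they are and change only the method. With the saddle point and the minima on both sides kept as optimised at B3LYP-D3(BJ)/def2-SVP, the barrier in electronic energy above the reactant at its lowest located minimum in the gas phase comes to 38.6 kcal/mol at B3LYP-D3(BJ)/def2-SVP, 44.8 kcal/mol at M06-2X/6-311+G(d,p), 47.1 kcal/mol at M06-2X/6-31G(d), 42.2 kcal/mol at PBE0-D3(BJ)/def2-TZVP and 44.8 kcal/mol at ωB97M-V/def2-TZVP. How does each compare with the method that produced the geometries? Pair by pair, going from B3LYP-D3(BJ)/def2-SVP to M06-2X/6-311+G(d,p)//B3LYP-D3(BJ)/def2-SVP, in electronic energy in the gas phase, raises the barrier, counted from the reactant at its lowest located minimum, by 6.2 kcal/mol. Likewise, going from B3LYP-D3(BJ)/def2-SVP to M06-2X/6-31G(d)//B3LYP-D3(BJ)/def2-SVP, in electronic energy in the gas phase, raises the barrier, counted from the reactant at its lowest located minimum, by 8.5 kcal/mol. And going from B3LYP-D3(BJ)/def2-SVP to PBE0-D3(BJ)/def2-TZVP//B3LYP-D3(BJ)/def2-SVP, in electronic energy in the gas phase, raises the barrier, counted from the reactant at its lowest located minimum, by 3.6 kcal/mol.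

Where does the step lead? To the diene and carbon dioxide, with a -4.0 kcal/mol reaction energy in electronic energy between the minima at the two ends of the path at ωB97M-V/def2-TZVP//B3LYP-D3(BJ)/def2-SVP in the gas phase. Beside it stands a -4.0 kcal/mol reaction energy in electronic energy between the minima at the two ends of the path at B3LYP-D3(BJ)/def2-SVP in the gas phase.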